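The bonds that have to be made in `N#C[c:1]1[cH:8][cH:2]o[cH:9]1.CC1(C)CC(C)(C)[C:5]1=[S:4]>>CC1(C)CC(C)(C)[C:5]12[C@H:2]1O[C@H:9]([C:1](C#N)=[CH:8]1)[S:4]2` are C2-C5 and C9-S4, and C5-S4 has to give up its double bond. The step drawn here, read from left to right, is a hetero-Diels-Alder reaction of a diene with a thiocarbonyl compound. The diene is the furan `N#C[c:1]1[cH:8][cH:2]o[cH:9]1`, a five-membered ring of C1, C8, C2, the oxygen and C9. Its termini are C2 and C9, the two ring carbons bonded to the oxygen, and each bears one hydrogen. Between them lie C8, with its hydrogen, and C1, which bears the cyano group, so the substituent stands next to C9 and one carbon removed from C2. The thiocarbonyl partner is `CC1(C)CC(C)(C)[C:5]1=[S:4]`, a four-membered carbon ring in which C5 carries the sulfur S4. C5 is flanked by two ring carbons that each bear two methyl groups, and the fourth ring atom is a methylene. As drawn, S4 joins the terminus next to the cyano-bearing carbon, and C5 joins the terminus next to C8. Within the furan ring, C2-C8 and C1-C9 drop to single bonds and C1-C8 rises to a double bond. The product `CC1(C)CC(C)(C)[C:5]12[S:4][C@@H:9]1O[C@H:2]2[CH:8]=[C:1]1C#N` holds a new six-membered ring of C2, C8, C1, C9, S4 and C5, with the oxygen as a bridge between C2 and C9. C5 is now a spiro carbon shared with the four-membered ring, and S4 is a sulfide sulfur bonded to C5 and C9. Counted from the separated molecules: electronic energies, gas phase, geometries from B3LYP-D3(BJ)/def2-SVP throughout. At B3LYP-D3(BJ)/def2-SVP this step's barrier is 15.9 kcal/mol, at B3LYP-D3(BJ)/def2-TZVP 20.3 kcal/mol: a move by +4.4 kcal/mol. In its class 148 steps are computed alike, median move +3.6 kcal/mol; eight of ten moves range from +2.6 kcal/mol to +4.5 kcal/mol: this step lies inside that span. For a next step computed alike expect the barrier at B3LYP-D3(BJ)/def2-TZVP within 1.0 kcal/mol of its barrier at B3LYP-D3(BJ)/def2-SVP plus the class's median: eight of ten or more of the steps counted came within the allowance. With nothing added this step's barriers at B3LYP-D3(BJ)/def2-SVP and at B3LYP-D3(BJ)/def2-TZVP lie 4.4 kcal/mol apart; the median puts the sum at 19.5 kcal/mol, a distance of 0.8 kcal/mol: within the allowance. The 148 steps counted include this step.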